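How do this nitrile sulfide and this alkyne join up, bond by bond, and how high is the barrier?

Let us take it patiently, and begin at the reactant end of the path, where every bond still stands as drawn on the left. On the left stand `Fc1cc(F)cc([C:5]#[N+:7][S-:3])c1` and `CC(C)(C)[C:9]#[CH:2]`, and on the right stands `CC(C)(C)[c:9]1[c:5](-c2cc(F)cc(F)c2)[n:7][s:3][cH:2]1`. As drawn, from left to right, this step is a 1,3-dipolar cycloaddition of a nitrile sulfide to an alkyne.

Take the left side one partner at a time. In the first partner, C5 carries a phenyl ring with two fluorine atoms and is joined by a triple bond to N7. N7 bears a positive formal charge, and S3, bound to N7, bears a negative one. In the second partner, C9 carries the tert-butyl group and is joined by a triple bond to C2, which carries one hydrogen.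

Now walk round the ring on the right: S3, N7, C5, C9, C2, and back to S3. The phenyl ring stays on C5 and the tert-butyl group stays on C9. So two bonds form, C5-C9 and S3-C2. The old triple bonds, C5-N7 and C9-C2, both lie inside that ring.

Before we walk along the path, note that what follows is electronic energy at B3LYP-D3(BJ)/def2-SVP in the gas phase wherever nothing else is named, with each barrier counted from the complex of the two partners. Note too that the bond orders are of Wiberg's kind, in the IAO basis.

Start with the atom pairs C5 with C9 and S3 with C2. In the calculation, at 25% of the stretch of the path in which the bonds change the electronic energy at B3LYP-D3(BJ)/def2-SVP in the gas phase is 20.6 kcal/mol above the complex of the two partners, with C5-C9 at 2.47 Å (bond order 0.21), S3-C2 at 2.59 Å (0.26).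

Where does the transition state lie? The transition state lies at 26% of the stretch of the path in which the bonds change, and judged by how far the bond changes have come, the transition state is early.

How high is the climb to it? The calculation gives a barrier in electronic energy above the complex of the two partners at B3LYP-D3(BJ)/def2-SVP in the gas phase that comes to 20.6 kcal/mol. Right beside it stands a barrier in electronic energy above the complex of the two partners at ωB97M-V/def2-TZVP//B3LYP-D3(BJ)/def2-SVP in the gas phase that comes to 21.8 kcal/mol.

Which of the two new bonds has come further at the transition state? At the transition state, S3-C2 and C5-C9 are about equally far along. The path runs in one stage.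

And do the two bonds change together or one after the other? Along the path S3-C2 and C5-C9 change together.

Now look again at the atoms C5, C9, S3 and C2. At 74% of the stretch of the path in which the bonds change the electronic energy at B3LYP-D3(BJ)/def2-SVP in the gas phase is 22.3 kcal/mol below the complex of the two partners, with C5-C9 at 1.76 Å (bond order 0.94), S3-C2 at 2.09 Å (0.94). At 74% of that stretch the path is not yet at its end: the energy there lies 44.1 kcal/mol above the minimum at the product end of the path. The path as a whole has a -66.4 kcal/mol reaction energy in electronic energy between the minima at the two ends of the path at B3LYP-D3(BJ)/def2-SVP in the gas phase. With the geometries unchanged, a better level, ωB97M-V/def2-TZVP, gives this step a reaction energy of -76.6 kcal/mol.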